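`[CH:2]#[N+:3][CH2-:6].C[C:5](C1CCC1)=[CH2:9]`

Two bonds have to be made, C2-C5 and C6-C9, in `[CH:2]#[N+:3][CH2-:6].C[C:5](C1CCC1)=[CH2:9]>>C[C@@:5]1(C2CCC2)[CH:2]=[N:3][CH2:6][CH2:9]1`. No bond is drawn as broken. C5-C9, the double bond of the alkene, drops to a single bond, and C2-N3 drops from a triple to a double bond.

What do the two partners bring? In `[CH:2]#[N+:3][CH2-:6]`, N3 stands between C2 and C6, with a formal positive charge on N3 and a formal negative charge on C6. In `[CH2:9]=[C:5](C)C1CCC1`, C5 carries a methyl group and a cyclobutane ring, and C9 is the methylene end. The new bonds join C2 to C5 and C6 to C9. The product `C[C@@:5]1(C2CCC2)[CH:2]=[N:3][CH2:6][CH2:9]1` therefore holds a ring of five atoms: C5, C2, N3, C6 and C9. The step drawn here, read from left to right, is a 1,3-dipolar cycloaddition of a nitrile ylide to an alkene.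

Where do the geometries come from? The saddle point and the minima on both sides were optimised at B3LYP-D3(BJ)/def2-SVP, and each other level named below is a single point on those geometries. What follows is electronic energy at B3LYP-D3(BJ)/def2-SVP in the gas phase, with each barrier counted from the separated molecules, wherever nothing else is named.

What happens to the barrier when only the basis set is exchanged, first for B3LYP-D3(BJ)/6-31G(d) and then for B3LYP-D3(BJ)/def2-TZVP? Taking the first of these, in electronic energy in the gas phase, the change from B3LYP-D3(BJ)/def2-SVP to B3LYP-D3(BJ)/6-31G(d)//B3LYP-D3(BJ)/def2-SVP lowers the barrier, counted from the separated molecules, by 1.5 kcal/mol. Turning to the second, in electronic energy in the gas phase, the change from B3LYP-D3(BJ)/def2-SVP to B3LYP-D3(BJ)/def2-TZVP//B3LYP-D3(BJ)/def2-SVP raises the barrier, counted from the separated molecules, by 1.8 kcal/mol.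

What happens on going to ωB97X-D/6-311+G(d,p) and to ωB97X-D/def2-SVP? For the former, in electronic energy in the gas phase, the change from B3LYP-D3(BJ)/def2-SVP to ωB97X-D/6-311+G(d,p)//B3LYP-D3(BJ)/def2-SVP raises the barrier, counted from the separated molecules, by 2.8 kcal/mol. For the latter, in electronic energy in the gas phase, the change from B3LYP-D3(BJ)/def2-SVP to ωB97X-D/def2-SVP//B3LYP-D3(BJ)/def2-SVP raises the barrier, counted from the separated molecules, by 2.3 kcal/mol.

How high does the barrier then stand at each level? The barrier in electronic energy above the separated molecules in the gas phase, always with the saddle point and the minima on both sides as optimised at B3LYP-D3(BJ)/def2-SVP, comes to 6.9 kcal/mol at B3LYP-D3(BJ)/def2-SVP, 5.4 kcal/mol at B3LYP-D3(BJ)/6-31G(d), 8.7 kcal/mol at B3LYP-D3(BJ)/def2-TZVP, 9.7 kcal/mol at ωB97X-D/6-311+G(d,p) and 9.2 kcal/mol at ωB97X-D/def2-SVP.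

One question remains: what energy lies between the two sides of the step, the two separate partners and the five-membered ring? Starting from the level of the geometries, the step has a reaction energy of -68.3 kcal/mol between the separate, relaxed molecules of the two sides, in electronic energy at B3LYP-D3(BJ)/def2-SVP in the gas phase. Next stands a reaction energy of -72.0 kcal/mol between the separate, relaxed molecules of the two sides, in electronic energy at B3LYP-D3(BJ)/6-31G(d)//B3LYP-D3(BJ)/def2-SVP in the gas phase. Then comes a reaction energy of -63.6 kcal/mol between the separate, relaxed molecules of the two sides, in electronic energy at B3LYP-D3(BJ)/def2-TZVP//B3LYP-D3(BJ)/def2-SVP in the gas phase. After it the calculation has a reaction energy of -75.9 kcal/mol between the separate, relaxed molecules of the two sides, in electronic energy at ωB97X-D/6-311+G(d,p)//B3LYP-D3(BJ)/def2-SVP in the gas phase. The remaining entry is a reaction energy of -77.7 kcal/mol between the separate, relaxed molecules of the two sides, in electronic energy at ωB97X-D/def2-SVP//B3LYP-D3(BJ)/def2-SVP in the gas phase.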